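The diene `C1CC1/[CH:9]=[CH:6]/[CH:5]=[CH2:4]` and the aldehyde `FC[CH:8]=[O:2]` can join along four paths, and all four start from these same two molecules. The diene is a chain of four carbons, C4, C5, C6 and C9, with one double bond between C4 and C5, another between C6 and C9, and a cyclopropyl group on C9. In the aldehyde, C8 carries a fluoromethyl group and is double-bonded to O2. C4 and C9, the ends of the diene, each take up a new bond, and C8 and O2 do as well.

The fork lies in the pairing of these four atoms. On the two meta paths, C4-C8 and C9-O2 form, as drawn in `C1CC1/[CH:9]=[CH:6]/[CH:5]=[CH2:4].FC[CH:8]=[O:2]>>FC[C@@H:8]1[CH2:4][CH:5]=[CH:6][C@@H:9](C2CC2)[O:2]1`. On the two ortho paths, C9-C8 and C4-O2 form, as drawn in `C1CC1/[CH:9]=[CH:6]/[CH:5]=[CH2:4].FC[CH:8]=[O:2]>>FC[C@@H:8]1[C@H:9](C2CC2)[CH:6]=[CH:5][CH2:4][O:2]1`. In a meta product, C8 and C9 are linked through O2; in an ortho product, C8 and C9 are bonded directly. Each pairing then goes by two names, endo and exo, with the same new bonds and different stereoisomers as products: `FC[C@H:8]1[CH2:4][CH:5]=[CH:6][C@@H:9](C2CC2)[O:2]1` for endo meta and `FC[C@@H:8]1[CH2:4][CH:5]=[CH:6][C@@H:9](C2CC2)[O:2]1` for exo meta, `FC[C@H:8]1[O:2][CH2:4][CH:5]=[CH:6][C@H:9]1C1CC1` for endo ortho and `FC[C@H:8]1[O:2][CH2:4][CH:5]=[CH:6][C@@H:9]1C1CC1` for exo ortho. On each path C5-C6 rises to a double bond, while C4-C5, C6-C9 and C8-O2 each drop to a single bond. At each transition state the reacting atoms form a ring of six atoms. Two questions stand open at the fork: how high is each barrier, and what sets the four transition states apart?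

The new bonds are measured by their bond orders, and the bond orders are of Wiberg's kind, in the IAO basis, at B3LYP-D3(BJ)/def2-SVP. How far has each new bond come at the saddle point? Take the meta pair to begin with. C4-C8 has covered 52% of the way to its product bond order at the transition state of the endo meta path, and C9-O2 has covered 27% of the way to its product bond order. The exo partner carries the same two bonds: C4-C8 has covered 52% of the way to its product bond order at the transition state of the exo meta path, and C9-O2 has covered 26% of the way to its product bond order. The ortho pair carries C9-C8 and C4-O2 instead. C9-C8 has covered 46% of the way to its product bond order at the transition state of the endo ortho path, and C4-O2 has covered 40% of the way to its product bond order. Turning to the exo partner, C9-C8 has covered 43% of the way to its product bond order at the transition state of the exo ortho path, and C4-O2 has covered 40% of the way to its product bond order.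

The energies come next. Unless something else is named, an energy here is an electronic energy at ωB97M-V/def2-TZVP on geometries from B3LYP-D3(BJ)/def2-SVP in the gas phase and a barrier is counted from the separated molecules. Each of the four transition states now receives its height: in rising order of the barrier in electronic energy above the separated molecules at ωB97M-V/def2-TZVP//B3LYP-D3(BJ)/def2-SVP in the gas phase: the endo meta path, 18.2 kcal/mol; the exo meta path, 19.7 kcal/mol; the endo ortho path, 23.4 kcal/mol; the exo ortho path, 27.1 kcal/mol. Across the series, the calculation finds a range of 8.9 kcal/mol between the lowest and the highest value of the barrier in electronic energy above the separated molecules at ωB97M-V/def2-TZVP//B3LYP-D3(BJ)/def2-SVP in the gas phase in the series. The two meta paths share their bonds and differ by the names endo and exo. The endo meta path is favoured over the exo meta path, of the paths computed, and the barrier in electronic energy above the separated molecules at ωB97M-V/def2-TZVP//B3LYP-D3(BJ)/def2-SVP in the gas phase of the exo meta path lies 1.5 kcal/mol above that of the endo meta path. Set against the endo meta path, the ortho pair has two gaps of its own: the barrier in electronic energy above the separated molecules at ωB97M-V/def2-TZVP//B3LYP-D3(BJ)/def2-SVP in the gas phase of the endo ortho path lies 5.2 kcal/mol above that of the endo meta path, and the barrier in electronic energy above the separated molecules at ωB97M-V/def2-TZVP//B3LYP-D3(BJ)/def2-SVP in the gas phase of the exo ortho path lies 8.9 kcal/mol above that of the endo meta path.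

What sets these transition states apart? One question is how evenly the two new bonds grow on each path. In rising order of the synchronicity at the transition state: the exo meta path, 0.67, and the endo meta path, 0.68, about the same; the endo ortho path, 0.93, and the exo ortho path, 0.96, about the same. On the meta paths, which of C4-C8 and C9-O2 has come further? At the transition state of the endo meta path, C4-C8 is further along than C9-O2, and at the transition state of the exo meta path, C4-C8 is further along than C9-O2. And where does each transition state stand on the way from the separated molecules to the ring? The transition state of the endo meta path is early, and on average the two forming bonds stand at 40% of their change in bond order at the transition state of the endo meta path. The transition state of the exo meta path is early, and on average the two forming bonds stand at 39% of their change in bond order at the transition state of the exo meta path. For the ortho pair, the transition state of the endo ortho path is central, and on average the two forming bonds stand at 43% of their change in bond order at the transition state of the endo ortho path. The transition state of the exo ortho path is central, and on average the two forming bonds stand at 42% of their change in bond order at the transition state of the exo ortho path.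

The remaining comparison concerns the four products named at the fork. For these rings, in rising order of the reaction energy in electronic energy between the separate, relaxed molecules of the two sides at ωB97M-V/def2-TZVP//B3LYP-D3(BJ)/def2-SVP in the gas phase: the endo meta path, -30.1 kcal/mol, and the exo meta path, -29.4 kcal/mol, about the same; the endo ortho path, -28.1 kcal/mol; the exo ortho path, -26.7 kcal/mol. Does the reaction energy go along with the barrier here? Among the four paths, in every pair that differs in both, the lower barrier in electronic energy above the separated molecules at ωB97M-V/def2-TZVP//B3LYP-D3(BJ)/def2-SVP in the gas phase goes with the lower reaction energy between the separate, relaxed molecules of the two sides; in one further pair the barrier differs though the reaction energy does not.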